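`Brc1ccc(C[C:3]#[CH:8])cc1.C[B:1](Cl)[Cl:6]`

What happens, bond by bond, when this terminal alkyne meets this boron compound, and how high is the climb?

Take it slowly, and read the drawing before anything else. On the alkyne, C8 is the terminal carbon and carries one hydrogen. C3 carries a methylene group, and that methylene leads to a bromophenyl ring. B1 carries a methyl group and two chlorines, and one of these chlorines is Cl6. The step as drawn is `Brc1ccc(C[C:3]#[CH:8])cc1.C[B:1](Cl)[Cl:6]>>C[B:1](Cl)/[C:3](Cc1ccc(Br)cc1)=[CH:8]\[Cl:6]`. Two bonds form, C3-B1 and C8-Cl6, and B1-Cl6 breaks. C3-C8 is triple on the left and double on the right. The step drawn here, read from left to right, is a haloboration of an alkyne, boron and the halogen adding to one side over four centres.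

From the structures one would expect the empty orbital on boron to draw on the alkyne pi cloud. The forecaster reasoned that boron would bind C3 first because C3 could better bear positive charge, but that reason is mistaken: boron binding C3 puts the positive charge on C8, not on C3. It reasoned that B1-Cl6 would stretch as electron density flowed toward boron. The forecaster thought that Cl6 would then swing over to C8 and that this shift would come last. So the forecaster concluded that C3-B1 would change before C8-Cl6. The forecaster expected one transition state and a single stage. The forecaster judged that the transition state would be central. The forecaster reasoned that the complex would be weakly bound and the addition strongly exothermic, and it judged the barrier from those two.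

Now to the calculation, with a word on conventions: barriers are counted from the complex of the two partners; unless something else is named they are given in electronic energy, in the gas phase, at B3LYP-D3(BJ)/def2-SVP. Bond orders are Wiberg bond orders in the IAO basis and charges are IAO charges.

Keep your eye on three contacts: C3-B1, C8-Cl6 and B1-Cl6. At 1% of the stretch of the path in which the bonds change the electronic energy at B3LYP-D3(BJ)/def2-SVP in the gas phase is 7.8 kcal/mol above the complex of the two partners, with C3-B1 at 2.55 Å (bond order 0.08), C8-Cl6 at 2.87 Å (0.01), B1-Cl6 at 1.79 Å (1.11).

Where does the transition state lie? The transition state comes at 37% of the stretch of the path in which the bonds change. As for that position, the blind forecast that the transition state would be central holds: the three forming and breaking bonds have made 41% of their change in bond order at the transition state, on average: by that measure (under 40% early, over 60% late) it is central; where it lies on the way, in per cent of the stretch, is another measure.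

How high is it? The calculation gives a barrier of 24.8 kcal/mol in electronic energy above the complex of the two partners at ωB97M-V/def2-TZVP//B3LYP-D3(BJ)/def2-SVP in the gas phase. It also gives a barrier of 22.9 kcal/mol in electronic energy above the complex of the two partners at B3LYP-D3(BJ)/def2-SVP in the gas phase. The blind forecast of 14.0 kcal/mol for the barrier in electronic energy above the complex of the two partners at B3LYP-D3(BJ)/def2-SVP in the gas phase came out 8.9 kcal/mol too low.

Do the bonds change together or one after the other? Along the path C8-Cl6 and B1-Cl6 change together. On the sequence of the two forming bonds, the blind forecast that C3-B1 would change before C8-Cl6 along the path has the numbers leaning its way early on, where the bond orders put C3-B1 ahead, though C8-Cl6 later catches up and the lead is not large enough on every measure for a firm call. The forecast that the path would run in one stage holds: the path has a single stage.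

Now look again at Cl6, on C8 and on B1. At 75% of the stretch of the path in which the bonds change the electronic energy at B3LYP-D3(BJ)/def2-SVP in the gas phase is 2.2 kcal/mol above the complex of the two partners, with C3-B1 at 1.57 Å (bond order 0.92), C8-Cl6 at 1.83 Å (0.94), B1-Cl6 at 2.41 Å (0.25). The point at 75% of that stretch is not the path's end: its energy stands 12.8 kcal/mol above the minimum at the product end of the path. The step has a -10.6 kcal/mol reaction energy in electronic energy between the minima at the two ends of the path at B3LYP-D3(BJ)/def2-SVP in the gas phase.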